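Student: How high is the barrier when `CC[C@H](O)C(N)=O` falls apart in one step into `C/C=C\O` and `NC=O`, and what does the transition state look like?

A good way to answer is to begin with somebody who tried this blind. That forecaster saw the drawn structures, the list of bonds that change, the level and the medium. It saw no energy, no length and no bond order from the calculation.

Here is what the drawing shows. In `C[CH2:7][C@H:2](O)[C:3](N)=O`, the methylene carbon C7 carries H7 and is joined to C2, which bears the hydroxyl group. C2 is in turn joined to the amide carbon C3. To reach the products, C7-H7 breaks, C3-H7 forms and C2-C3 breaks. C2-C7 rises to a double bond. The reacting atoms H7, C7, C2 and C3 close a ring of four atoms at the transition state.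

The forecaster reasoned that so small a ring would make the hydrogen transfer a costly one. It thought that the hydroxyl group on C2 should help the developing double bond, and that the amide nitrogen should make C3 a poorer taker of the hydrogen. It judged that these two effects would roughly cancel, so that the ring alone should set the height of the barrier. For the geometry, the forecaster pictured hydrogen transfer and carbon-carbon cleavage going on side by side. C2-C3 was expected to be stretched a good deal yet still holding, and H7 was expected to sit about midway between C7 and C3. With both events pictured as roughly midway, the forecaster concluded that the transition state would be central.

Now to the computed result, geometry before energy. The optimised saddle point has a single imaginary frequency of 1264i cm-1. The hydrogen starts out with C7-H7 measuring 1.10 Å at the reactant end of the path, and at the saddle point we find C7-H7 measuring 1.66 Å at the transition state. The forecast of 1.45 Å for C7-H7 is 0.21 Å shorter than the calculated value. The new bond to the amide carbon appears as C3-H7 measuring 1.25 Å. The carbon-carbon bond begins as C2-C3 measuring 1.54 Å at the reactant end of the path and becomes C2-C3 measuring 1.74 Å at the transition state. On this cleavage, the forecast of 2.10 Å for C2-C3 is 0.36 Å longer than the calculated value.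

How far has each bond come? A convention is needed here: bond orders are Wiberg bond orders in the IAO basis and charges are IAO charges, at B3LYP-D3(BJ)/def2-SVP. By that count, C7-H7 stands at 76% of its change in bond order at the transition state, and C3-H7 stands at 69% of its change in bond order. For the remaining bond, C2-C3 stands at 31% of its change in bond order. Hydrogen transfer thus runs well ahead of carbon-carbon cleavage, not side by side with it as the forecaster had pictured. On average the three forming and breaking bonds stand at 59% of their change in bond order. As for where the saddle point lies on the path, the blind forecast that the transition state would be central holds: the transition state is central.

Finally your question about the height. For the energies, the level is ωB97M-V/def2-TZVP//B3LYP-D3(BJ)/def2-SVP in the gas phase and the energies are given in electronic energy, unless something else is named; a barrier is counted from the minimum at the reactant end of the path. With the other functional the climb comes out as a 98.5 kcal/mol barrier in electronic energy above the minimum at the reactant end of the path at M06-2X/def2-TZVP//B3LYP-D3(BJ)/def2-SVP in the gas phase. The calculation then gives a 98.4 kcal/mol barrier in electronic energy above the minimum at the reactant end of the path at ωB97M-V/def2-TZVP//B3LYP-D3(BJ)/def2-SVP in the gas phase. The blind forecast of 75.0 kcal/mol for the barrier in electronic energy above the minimum at the reactant end of the path at ωB97M-V/def2-TZVP//B3LYP-D3(BJ)/def2-SVP in the gas phase lies 23.4 kcal/mol under the calculated value.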